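A careful start is with the frontier orbitals, and these need owners: partner A is `C[Se:5]C1CCCC1`, which bears Se5, and partner B is `C[C:2](=[O:8])[O:6][OH:7]`, which bears C2, H7, O6, O7 and O8. What does each partner bring? The calculation places the HOMO of partner A at -5.6 eV at B3LYP-D3(BJ)/def2-SVP and the LUMO of partner A at 0.4 eV at B3LYP-D3(BJ)/def2-SVP. Partner B has the HOMO of partner B at -7.8 eV at B3LYP-D3(BJ)/def2-SVP and the LUMO of partner B at -0.4 eV at B3LYP-D3(BJ)/def2-SVP. Which pairing of a filled with an empty orbital is the narrower one? Here the gap from the HOMO of partner A to the LUMO of partner B at B3LYP-D3(BJ)/def2-SVP, 5.2 eV, is smaller than the gap from the HOMO of partner B to the LUMO of partner A at B3LYP-D3(BJ)/def2-SVP, 8.2 eV.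

Orbital energies name no bonds, so the drawn step has to be read next: `C[Se:5]C1CCCC1.C[C:2](=[O:8])[O:6][OH:7]>>C[Se@:5](C1CCCC1)=[O:7].C[C:2]([OH:8])=[O:6]`. The step drawn here, read from left to right, is an oxidation of a selenide to the selenoxide by a peracid.

Se5 carries a methyl group and a five-membered ring. In partner B, C2 carries a methyl group, O8 and O6, while O6 is joined to O7, which holds H7. Reading the labels, Se5-O7 forms and H7-O8 forms, while O7-H7 and O7-O6 break. Do these four bonds change at one pace? Does H7 travel with O7, or does it stay put for a while?

How long are the four bonds at the saddle point? The optimised structure has lengths of 2.37 Å for Se5-O7 and 1.75 Å for H7-O8 and 0.99 Å for O7-H7 and 1.74 Å for O7-O6 at the transition state. Those lengths mean little without a starting value, and the reactant end has O7-O6 at 1.43 Å at the reactant end of the path and O7-H7 at 1.00 Å.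

How far has each bond come? By bond order is meant the Wiberg bond order in the IAO basis, by charge the IAO charge, at B3LYP-D3(BJ)/def2-SVP. Here O7-O6 has covered 38% of the way to its product bond order at the transition state, and Se5-O7 has covered 30% of the way to its product bond order. And the hydrogen? Along the path O7-O6 changes before O7-H7, and along the path H7-O8 and O7-H7 change together.

Which partner gives electrons on the way up? In the computed structure, partner A has given up 0.35 e of charge at the transition state, and partner B has taken up 0.35 e of charge at the transition state.

Where between the two ends does the saddle point lie? The four forming and breaking bonds have made 20% of their change in bond order on average at the transition state. This is an early transition state, and the path runs in one stage.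

What remains open is the energy. Unless something else is named, barriers are counted from the complex of the two partners and given in electronic energy, in the gas phase, at B3LYP-D3(BJ)/def2-TZVP//B3LYP-D3(BJ)/def2-SVP. How high is the climb? The calculation gives a 7.0 kcal/mol barrier in electronic energy above the complex of the two partners at B3LYP-D3(BJ)/def2-TZVP//B3LYP-D3(BJ)/def2-SVP in the gas phase. Where does the step end? The path closes with a -44.7 kcal/mol reaction energy in electronic energy between the minima at the two ends of the path at B3LYP-D3(BJ)/def2-TZVP//B3LYP-D3(BJ)/def2-SVP in the gas phase.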